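Bonds to make and break, read off `[H]/N=[CH:4]/[C:6](=C)/[N:8]=[N:5]/N>>[H]/N=[CH:4]/[N:5](N)[N:8]=[C:6]=C`: C4-N5 has to form and C6-C4 has to break. The steps of its class are taken from two public data sets and computed anew: those in which the same pattern of bonds between the same elements forms, breaks and changes in order.

The reactant is an open chain with no ring in it. Going along the chain from one end: a nitrogen bearing one hydrogen, double-bonded to C4; C4 bearing one hydrogen and joined by a single bond to C6; C6 bearing a methylene end through a carbon-carbon double bond and joined by a single bond to N8; N8 double-bonded to N5; N5 bearing an amino group. C6 carries no hydrogen. N8 carries no hydrogen and no group beyond its two chain neighbours, C6 and N5.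

One molecule goes to one molecule here, and the product is an isomer of the reactant, again an open chain. C4 changes partner, from C6 to N5, and takes its hydrogen and its imine nitrogen along. C6-N8 rises to a double bond. N8-N5 drops to a single bond. The amino group and the methylene end stay where they are drawn, on N5 and C6.

What is new in the product: N5 now bears C4, N8 and its amino group, all by single bonds, and C6 stands between two double bonds in a row, one to N8 and one to its methylene carbon, which makes a ketenimine unit. At the saddle point the reacting atoms C4, C6, N8 and N5 form a ring of four atoms.

The geometries come from B3LYP-D3(BJ)/def2-SVP; the barriers, electronic energies in the gas phase, count from the minimum at the reactant end of the path. Between B3LYP/def2-SVP and B3LYP-D3(BJ)/def2-SVP this step's barrier moves by -0.2 kcal/mol: from 67.9 kcal/mol to 67.7 kcal/mol. In its class, 30 steps computed alike, the same change comes to -0.5 kcal/mol in the median and to between -1.1 kcal/mol and +0.3 kcal/mol in eight of ten: this step lies inside that span. A small median move, -0.5 kcal/mol: what counts on a next step of this class computed alike is the allowance, 0.8 kcal/mol around the barrier at B3LYP/def2-SVP with the median added: it held in eight of ten or more of these steps. This step's own sum, 67.4 kcal/mol, misses its barrier at B3LYP-D3(BJ)/def2-SVP by 0.3 kcal/mol: within the allowance; without the median added the miss is 0.2 kcal/mol; this step is itself among the 30 steps counted.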